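What sits on and around the reacting atoms can be read straight off the drawing: `Fc1cc(F)cc(-c2cc[c:9]([N+:1]#[C-:2])cc2)c1>>Fc1cc(F)cc(-c2cc[c:9]([C:2]#[N:1])cc2)c1`. As drawn, from left to right, this step is a rearrangement of an isocyanide to a nitrile.

Three atoms carry the labels that matter, and the account of the step starts with them. On the left, in `[C-:2]#[N+:1][c:9]1ccc(-c2cc(F)cc(F)c2)cc1`, C9 is a carbon of a benzene ring. Its substituent is N1, and N1 is bound by a triple bond to C2, the terminal atom of the group. As drawn, N1 bears a formal positive charge and C2 a formal negative charge. C2 carries no further substituent. The two ring carbons on either side of C9 each bear a hydrogen atom. The ring carbon para to C9 carries the second benzene ring through a single carbon-carbon bond. That second ring holds two fluorine atoms, each meta to the link between the rings, and hydrogen atoms on its three remaining unsubstituted positions.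

On the right, in `[N:1]#[C:2][c:9]1ccc(-c2cc(F)cc(F)c2)cc1`, C9 carries C2, and C2 is bound by a triple bond to N1, which is now the terminal atom. The formal charges of the left-hand structure are absent. The atom attached to the ring is carbon in place of nitrogen.

The account of the bonds is short. One bond forms and one breaks: C9-C2 forms, and C9-N1 breaks. The link between the two atoms of the group stands on both sides, drawn as a triple bond each time. Both rings, the bond between them and the two fluorine atoms are drawn alike at the two ends. No atom enters or leaves, and one molecule goes over into one molecule. C9 is the atom that exchanges one partner for the other, and both partners belong to the same group.

The calculation followed the path from the saddle point of this step down to both ends. How far have C9-C2 and C9-N1 come at that saddle point, and where does this step stand among others of its class?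

How far a bond has come means the share that it has made of its change in Wiberg bond order between the path's two ends; energies are electronic, at B3LYP-D3(BJ)/def2-SVP, in the gas phase, counted from the minimum at the reactant end of the path. The barrier comes to 42.1 kcal/mol, the reaction energy to -19.2 kcal/mol. The saddle point in numbers: C9-C2 1.63 Å (bond order 0.69) and C9-N1 1.78 Å (bond order 0.45). 61%: so far, on the mean, the two forming and breaking bonds have come at the saddle point; over 195 steps of the class, computed alike, the median is 61%, and the middle eight tenths run from 53% to 62%: this step lies at that median. Its class beside two others computed alike, in the order of their median reaction energies; each gives that median and the median of how far the bonds have come at the saddle points: a diimide reduction of an alkyne, 67 steps: -89.5 kcal/mol, 15%; this step's class, 195 steps: -19.3 kcal/mol, 61%; a Diels-Alder reaction of an azine with an alkene, 210 steps: -7.0 kcal/mol, 42%. In this step's class the bonds have come within 8 points of the class's median in eight of ten or more of the steps: so much to allow for on a next step of the class. At the more reliable ωB97M-V/def2-TZVP the median reaction energy for the Diels-Alder reaction of an azine with an alkene would be about -13 kcal/mol in place of -7.0 kcal/mol.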